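Take this step: `C1CC1[C:4]1=[CH:2][C@@H:5]([SiH3:8])[CH:6]=[CH:9]1>>C1CC1[C:4]1=[CH:9][C@H:6]([SiH3:8])[CH:5]=[CH:2]1`. The bond Si8-C6 has to form, and the bond Si8-C5 has to break. What happens to the rest of the ring? C5-C2 rises to a double bond and C9-C4 rises to a double bond, while C6-C9 drops to a single bond and C4-C2 drops to a single bond. The silyl group moves from C5 to its ring neighbour C6, and the cyclopropyl group stays on C4. Product and reactant have the same atoms and the same kinds of bonds, and you can draw each of them with a five-membered ring.

The step drawn here, read from left to right, is a [1,5]-sigmatropic shift of a silyl group around a cyclopentadiene ring.

How high is the saddle point between these two structures? Is that height a single number, or does it depend on the kind of energy you quote and on the place where you begin the count? Let us take those questions in turn.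

What follows is electronic energy at ωB97M-V/def2-TZVP on geometries from B3LYP-D3(BJ)/def2-SVP in the gas phase wherever nothing else is named, with each barrier counted from the reactant at its lowest located minimum. For this step the calculation gives a 13.6 kcal/mol barrier in electronic energy above the reactant at its lowest located minimum at ωB97M-V/def2-TZVP//B3LYP-D3(BJ)/def2-SVP in the gas phase.

Now climb the ladder of energies, one rung at a time. With zero-point energy included, you have a 13.3 kcal/mol barrier in electronic energy with zero-point energy above the reactant at its lowest located minimum at ωB97M-V/def2-TZVP//B3LYP-D3(BJ)/def2-SVP in the gas phase. Going from electronic energy to electronic energy with zero-point energy at B3LYP-D3(BJ)/def2-SVP in the gas phase moves the barrier, counted from the reactant at its lowest located minimum, by 0.3 kcal/mol, which counts as about the same. What does enthalpy give you? You read a 12.9 kcal/mol barrier in enthalpy above the reactant at its lowest located minimum at ωB97M-V/def2-TZVP//B3LYP-D3(BJ)/def2-SVP in the gas phase. Going from electronic energy to enthalpy at B3LYP-D3(BJ)/def2-SVP in the gas phase moves the barrier, counted from the reactant at its lowest located minimum, by 0.7 kcal/mol, which counts as about the same.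

And free energy? The harmonic treatment at one atmosphere yields a 13.8 kcal/mol barrier in free energy (harmonic, 1 atm) above the reactant at its lowest located minimum at ωB97M-V/def2-TZVP//B3LYP-D3(BJ)/def2-SVP in the gas phase. Going from electronic energy to free energy (harmonic, 1 atm) at B3LYP-D3(BJ)/def2-SVP in the gas phase moves the barrier, counted from the reactant at its lowest located minimum, by 0.2 kcal/mol, which counts as about the same.

Next come the soft vibrations. The treatment of low modes after Grimme gives each vibration an entropy between that of a harmonic oscillator and that of a free rotor, closer to the rotor the softer the vibration, while zero-point energy and enthalpy stay harmonic. With that treatment you find a 13.8 kcal/mol barrier in free energy (low modes after Grimme, 1 atm) above the reactant at its lowest located minimum at ωB97M-V/def2-TZVP//B3LYP-D3(BJ)/def2-SVP in the gas phase.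

What remains is the standard state. The harmonic treatment now brings a 13.8 kcal/mol barrier in free energy (harmonic, 1 M) above the reactant at its lowest located minimum at ωB97M-V/def2-TZVP//B3LYP-D3(BJ)/def2-SVP in the gas phase. The treatment of low modes brings a 13.8 kcal/mol barrier in free energy (low modes after Grimme, 1 M) above the reactant at its lowest located minimum at ωB97M-V/def2-TZVP//B3LYP-D3(BJ)/def2-SVP in the gas phase.

From where does the count start? The path has an end of its own on the reactant side, and from there you read a 13.6 kcal/mol barrier in electronic energy above the minimum at the reactant end of the path at ωB97M-V/def2-TZVP//B3LYP-D3(BJ)/def2-SVP in the gas phase.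

Where does the step lead? This step has a reaction energy in electronic energy between the minima at the two ends of the path at B3LYP-D3(BJ)/def2-SVP in the gas phase that comes to 0.6 kcal/mol. It also has a reaction energy in electronic energy between the minima at the two ends of the path at ωB97M-V/def2-TZVP//B3LYP-D3(BJ)/def2-SVP in the gas phase that comes to 0.5 kcal/mol.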